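Start with the bonds that have to be made and broken, and read them off the labelled atoms of this reaction: `CC1(C)[C@@H](C=O)[C@H:1]2[N:7]=[N:5][C@@H:4]1[CH:8]=[N:6]2>>CC1(C)[C@@H](C=O)[CH:1]=[N:6][CH:8]=[CH:4]1.[N:5]#[N:7]`. As drawn, from left to right, this step is a retro-Diels-Alder loss of dinitrogen from the bicyclic adduct of an azine and an alkene.

What is the reactant? It has two bridgehead carbons, C1 and C4, each carrying one hydrogen, and three bridges of two atoms each join them. One bridge is the pair N7 and N5, linked by a double bond, with N7 on C1 and N5 on C4. Another is the pair N6 and C8, also linked by a double bond, with N6 on C1 and C8 on C4; C8 carries one hydrogen. The remaining bridge is a pair of saturated carbons with no labels. The one on C1 bears one hydrogen and an aldehyde group, and the one on C4 bears two methyl groups. Count the ring that holds both nitrogen-containing bridges: C1, N7, N5, C4, C8 and N6 make six atoms.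

Which bonds break? Two of them, C4-N5 and N7-C1, the bonds that tie the pair N5 and N7 to the bridgeheads. With both gone, N5 and N7 are a molecule of their own. And which bonds are made? No bond forms between atoms that are apart in the reactant. Four bonds that are already there change their order instead. N5-N7, a double bond in the reactant, becomes the triple bond of dinitrogen. C4-C8 rises to a double bond, C1-N6 rises to a double bond, and N6-C8 drops to a single bond.

What is new in the organic product? It has one ring of six atoms where the reactant has a bicycle: C1, N6, C8, C4 and the two unlabelled carbons. C1 now bears one hydrogen and its double bond to N6, and C4 bears one hydrogen and its double bond to C8.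

B3LYP-D3(BJ)/def2-SVP for energies, geometries and harmonic frequencies alike, an ideal gas at 298.15 K and 1 atm; in this class one molecule passes through the saddle point, and barriers count from the reactant at its lowest located minimum. The Gibbs free energy of activation is the electronic barrier plus the changes in zero-point energy and thermal enthalpy, plus the entropy term, which is minus the temperature times the change in entropy. This reaction's barrier: 9.0 kcal/mol in electronic energy, 6.3 kcal/mol in free energy; the correction is -2.7 kcal/mol. One molecule keeps its translation and nearly all its rotation: the entropy term alone comes to -0.9 kcal/mol. Over 214 counted reactions of the class: a median of -2.2 kcal/mol, -2.4 kcal/mol to -1.9 kcal/mol for four in five; here it lies under that range. What to try on a further reaction of the class: take off 2.2 kcal/mol, allow a margin of 0.3 kcal/mol; at least four cases in five stayed inside that. Here: 9.0 kcal/mol less 2.2 kcal/mol leaves 6.8 kcal/mol, against 6.3 kcal/mol computed: 0.5 kcal/mol apart, outside the margin.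

How often such an estimate holds was counted on some computed cases of the class; for further cases it may hold less often.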